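Question: which bonds change when this open-chain diazo compound closes to a ring, and what does the calculation give for the energy of the step?

Answer: the reactant `COC(=O)[C:7](/[CH:2]=[N:4]/c1cccc([N+](=O)[O-])c1)=[N+:3]=[N-:9]` holds a methyl ester group and a diazo unit on C7, a single hydrogen on C2 and a meta-nitrophenyl group on N4, and the product is `COC(=O)[c:7]1[cH:2][n:4](-c2cccc([N+](=O)[O-])c2)[n:9][n:3]1`. As drawn, from left to right, this step is a ring closure of an alpha-diazoimine to a 1,2,3-triazole.

The reactant is an open chain of five atoms, running from the imine nitrogen N4 through the imine carbon C2 to the diazo carbon C7, and on through N3 to the terminal nitrogen N9. In the drawing, N3 carries a formal plus charge and N9 a formal minus charge. The two ends of this chain are the atoms that meet: N4-N9 is the new bond. The product holds a five-membered ring, and it has the same atoms as the reactant, so the two molecules are isomers. In the product, N4 is the ring nitrogen that bears the aryl group, while N9 and N3 are ring nitrogens that bear no group. The drawing shows no bond breaking outright. Written with localised double bonds, the ring has N4-C2 drop to a single bond, and C2-C7 rises to a double bond. The carbon-nitrogen double bond of the diazo unit becomes a single bond. The formal charges on N3 and N9 are absent from the product.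

The class is one in which one molecule becomes another; a single level serves throughout, B3LYP-D3(BJ)/def2-SVP in the gas phase, for geometries and harmonic frequencies too; both reaction energies are differences between the reactant and the product, each at its lowest located minimum, product side less reactant side. This step's reaction energy: -12.0 kcal/mol in electronic energy, -10.1 kcal/mol with zero-point energy; the correction is +1.9 kcal/mol. Every vibration keeps some energy even at absolute zero, its zero-point energy; no molecule is gained or lost here, so the correction reflects stiffer or softer vibrations, not more or fewer of them. Whatever the class, over 14,077 computed steps in which one molecule becomes another, the largest with 26 non-hydrogen atoms, 0.0 kcal/mol is the median correction, and from -0.9 kcal/mol to +1.8 kcal/mol lie four in five; for a step whose class is not counted, that gives: the electronic reaction energy as it stands, margin 1.8 kcal/mol. In this class by itself 92 steps are counted: a median correction of +2.1 kcal/mol, with four in five from +1.8 kcal/mol to +2.5 kcal/mol; this step lies inside that range. Knowing the class sharpens the estimate: add 2.1 kcal/mol to the electronic reaction energy of a further step to reach the one with zero-point energy, margin 0.4 kcal/mol, that range's farthest reach from its median; a margin here is on the correction alone, not on the reaction energy's own accuracy. Here the rule by the count of molecules leaves -12.0 kcal/mol as it stands, and the calculation gives -10.1 kcal/mol: a gap of 1.9 kcal/mol, outside that rule's margin of 1.8 kcal/mol. The class's rule on this step: -12.0 kcal/mol plus 2.1 kcal/mol gives -9.9 kcal/mol, 0.2 kcal/mol from the computed -10.1 kcal/mol, inside the class's margin of 0.4 kcal/mol; of the two the class's rule lands nearer.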